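`[RhH:1]<-1(<-[C-:5]#[O+])(<-[C-]#[O+])(<-[P](C(C)(C)C)(C(C)(C)C)C(C)(C)C)<-[CH2:4]=[CH:2]1CS(c1nnc(-c2cc(c(c(OC)c2)OC)OC)o1)(=O)=O`

The sulfonyl group stays as it is. I check what lies beyond it: the oxadiazole ring, then the aryl ring with its methoxy groups. They read the same on both sides of the step, and I set them aside. The sulfur hangs from a methylene group on C2, and that link stays too. Now I write out the whole step. `[RhH:1]<-1(<-[C-:5]#[O+])(<-[C-]#[O+])(<-[P](C(C)(C)C)(C(C)(C)C)C(C)(C)C)<-[CH2:4]=[CH:2]1CS(c1nnc(-c2cc(c(c(OC)c2)OC)OC)o1)(=O)=O>>[Rh:1](<-[C-]#[O+])(<-[C-:5]#[O+])(<-[P](C(C)(C)C)(C(C)(C)C)C(C)(C)C)[C@H:2]([CH3:4])CS(=O)(=O)c1oc(nn1)-c1cc(c(c(c1)OC)OC)OC` The neural network potential OrbMol v2 provided geometries and energies. First I learn the drawing's notation. Arrows in the drawing mark ligand atoms that lend electrons to the metal, and arrows from neighbouring carbons stand for one side-on hold. Then I look at the metal. The ligands on Rh1 at the start include tri-tert-butylphosphine and two carbon monoxide ligands. That leaves H1 on Rh1, with C2 and C4 as the alkene. I follow the labels. In the drawing C4-H1 forms while Rh1-H1 and Rh1-C4 break. C2 keeps Rh1 and ends up carrying a methyl group. The change drawn is an insertion of an alkene into a rhodium-hydrogen bond that gives the branched alkyl. The drawing leaves the path open, and I ask about it. Where does the alkene lie before H1 moves? At the start the alkene lies across the line from Rh1 to H1, so its turn is part of the climb. How far has H1 travelled at the top? In the reactant form Rh1-H1 is 1.54 Å, at the saddle point 1.61 Å. At the transition state C4-H1 is 1.58 Å, in the product form 1.09 Å. How does the metal hold the carbons there? At the saddle point Rh1-C4 comes to 2.24 Å. At the saddle point Rh1-C2 is 2.12 Å. At the transition state the angle C2-Rh1-H1 comes to 74°. What happens to the bond between the alkene carbons? C2-C4 stands at 1.43 Å in the transition state, against 1.39 Å in the reactant form and 1.53 Å in the product form. Does the carbonyl on Rh1 feel the step? Rh1-C5 reads 1.95 Å at the saddle point, against 1.93 Å in the reactant form and 1.87 Å in the product form. Now I ask what the climb costs. OrbMol v2 aims to copy ωB97M-V/def2-TZVPD, and a small network trained at this level on similar steps corrected the electronic energies. One arrangement of the ligands was computed. The scale is gas-phase electronic energy, from the starting form. The climb costs a 15.3 kcal/mol barrier. The barrier comes from one initial conformer. The second minimum sits 1.6 kcal/mol below the first. I also get a barrier that comes to 16.9 kcal/mol for the way back. Electronic energies include no zero-point energy, and a hydrogen moves in this step.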